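`COC(=O)[C:6](C)=[N+:2]=[N-:8].C[C:7]#[C:3]Br>>COC(=O)[C@@:6]1(C)[N:2]=[N:8][C:7](C)=[C:3]1Br`

`CC[C:6](C)=[N+:2]=[N-:8].C[C:7]#[C:3]Br>>CC[C@@:6]1(C)[N:2]=[N:8][C:7](C)=[C:3]1Br`

Taken from left to right as drawn, the one reaction is a 1,3-dipolar cycloaddition of a diazo compound to an alkyne and so is the other.

One group separates the methoxycarbonyl member from the ethyl member: the methoxycarbonyl group on C6 of the first diazo compound is an ethyl group on C6 of the second. I read both drawings the way I read any scheme, from the reagents across the arrow. The left-hand side of each reaction holds two molecules. One is the diazo compound, in which C6 carries a methyl group and the changed group and is double-bonded to N2, with a formal plus charge on N2 and a formal minus charge on N8. The other is the alkyne, with a methyl group on C7 and a bromine on C3. The right-hand side holds one molecule, a ring of five atoms made up of C6, N2, N8, C7 and C3, with no formal charges. It has two bonds that the left-hand side lacks, C6-C3 and N8-C7. C6-N2 drops to a single bond, and C3-C7, a triple bond on the left, is a double bond on the right. The changed group sits directly on C6, an atom whose bonds change, on both sides. On the right-hand side, C6 is a ring carbon with four single bonds: to N2, to C3, to the methyl group and to the changed group.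

Lower means more negative or less positive, and a lower member is named only where the two differ by more than 1.0 kcal/mol; only the medium changes; the reaction energies stay electronic and at B3LYP-D3(BJ)/def2-SVP; either member's reaction energy is a difference between the separate, relaxed molecules of the two sides: right-hand side less left-hand side; the same structures, those optimised in the gas phase, are used in both media.

The methoxycarbonyl member's reaction energy in the gas phase amounts to -51.2 kcal/mol, the ethyl member's to -63.3 kcal/mol; the difference comes to 12.1 kcal/mol, and the lower value belongs to the ethyl member.

In a conductor-like polarizable continuum model of acetonitrile the methoxycarbonyl member shows a reaction energy of -51.7 kcal/mol, the ethyl member one of -63.6 kcal/mol; the difference comes to 11.9 kcal/mol, and the lower value belongs to the ethyl member.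

On paper, the ethyl member's reaction forwards and the methoxycarbonyl member's backwards add up to an exchange, whose energy is the ethyl member's reaction energy less the methoxycarbonyl member's.

The methoxycarbonyl member's reaction energy shifts by -0.5 kcal/mol between the gas phase and the conductor-like model of acetonitrile; the ethyl member's shifts by -0.3 kcal/mol; the difference reads -12.1 kcal/mol in the gas phase and -11.9 kcal/mol in the conductor-like model of acetonitrile and so changes by 0.2 kcal/mol.

From 315 reactions of this class 329 pairs were formed and counted: a pair's difference changes by a median of 0.6 kcal/mol, against 1.0 kcal/mol for a reaction energy alone, both as sizes; in eight pairs out of ten the change is 1.6 kcal/mol or less; ranking is possible in the gas phase for 261 pairs: in the conductor-like model of acetonitrile the ranking comes out the same in 227, opposite in none, too close to call in 34; this pair is part of that count.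

Looking ahead to the next pair of this class, take the difference as it stands in the gas phase and use that value in the conductor-like model of acetonitrile: eight pairs out of ten stay within 1.6 kcal/mol; the lower member stays the lower in 227 of 261 pairs that can be ranked; single reaction energies are shifted more, but less than twice as much: 1.0 kcal/mol against 0.6 kcal/mol in the median; the counts compare one setting with the other and give no verdict on the continuum model.

For this pair the rule is off by 0.2 kcal/mol, a miss within the 1.6 kcal/mol that covers eight pairs in ten; in the gas phase as in the conductor-like model of acetonitrile, the lower reaction energy belongs to the ethyl member.

How often such an estimate holds was counted on some computed cases of the class; for further cases it may hold less often.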